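What happens when this cyclopropyl compound meets this nitro-bearing alkene, and how high is the barrier?

Start with the drawing: `C1CC1[N+:4](=[CH2:5])[O-:6].C[C:7]([N+](=O)[O-])=[CH2:2]>>C[C@:7]1([N+](=O)[O-])[CH2:5][N:4](C2CC2)[O:6][CH2:2]1`. Look at which groups stand on the reacting atoms. In `[CH2:5]=[N+:4]([O-:6])C1CC1`, N4 carries the three-membered cyclopropyl ring, a double bond to the methylene carbon C5 and a single bond to O6. N4 bears a formal positive charge and O6 a formal negative one, and C5, N4 and O6 make up one unit with its charges on neighbouring atoms. In `[CH2:2]=[C:7](C)[N+](=O)[O-]`, C7 carries a methyl group and a nitro group, and a double bond joins it to the methylene carbon C2. C5 and C2 each carry two hydrogens and no other group, whereas C7 carries two groups besides C2.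

Now look at the ends. The unit C5, N4, O6 has two ends, C5 and O6, and the alkene has two ends, C7 and C2. The product `C[C@@:7]1([N+](=O)[O-])[CH2:2][O:6][N:4](C2CC2)[CH2:5]1` tells which end meets which: C5 is bonded to C7, and O6 is bonded to C2. Those are the two new bonds: C5-C7 forms, and O6-C2 forms. In the same step C5-N4 drops to a single bond, and C7-C2 drops to a single bond. N4-O6 is drawn as a single bond on both sides of the arrow.

Walk around the product's ring: C7, C5, N4, O6, C2 and back to C7, five atoms in all, with the nitrogen and the oxygen as neighbours. The formal charges on N4 and O6 are gone in the drawn product, and the nitro group keeps its own. N4 still carries the cyclopropyl ring. C7 now holds the methyl group, the nitro group, C5 and C2, four different groups, and it is drawn as a stereocentre. The transition state of this step is endo, with the reacting atoms in a ring of five atoms.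

Energies are electronic, at B3LYP-D3(BJ)/def2-SVP; the barrier is counted from the complex of the two partners; each number in a solvent rests on single points at the gas-phase geometries and is set against the gas phase; 0.5 kcal/mol or less counts as about the same. For the step as drawn, the calculation gives a barrier of 12.0 kcal/mol in the gas phase. In acetonitrile the conductor-like model raises the barrier by 0.1 kcal/mol and SMD lowers it by 0.4 kcal/mol: both count as about the same as in the gas phase. In toluene the conductor-like model raises the barrier by 0.1 kcal/mol and SMD leaves it unchanged to the tenth of a kcal/mol: both count as about the same as in the gas phase. In the conductor-like model the barrier comes out about the same in acetonitrile and in toluene: 0.0 kcal/mol apart. The charges are IAO charges. The labelled atoms are C5, N4 and O6 of the cyclopropyl compound and C7 and C2 of the nitro compound as drawn; at them C5-C7 forms and O6-C2 forms, while C5-N4 drops to a single bond and C7-C2 drops to a single bond. The labelled atoms bear 0.42 e less charge, whatever its sign, at the transition state than at the reactant end of the path. Of every 100 steps computed alike whose labelled atoms bear over 0.10 e less charge, signs aside, at the transition state, acetonitrile in the conductor-like model lowers the barrier in 31, leaves it about the same in 38 and raises it in 31: this step is one of the 38 with about the same barrier; in SMD acetonitrile leaves this step's barrier about the same.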